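A: On the left of `FC(F)(F)O[C:4]1=[CH:6][CH2:5]S[CH2:8]1>>FC(F)(F)O[c:4]1[cH:6][cH:5]s[cH:8]1.[H][H]`, the sulfur sits between C5 and C8, and each of these two carbons carries a hydrogen that leaves. The trifluoromethoxy group sits on C4, which is bonded to C8.

B: Which bonds have to change?

A: H5-C5 and C8-H8 break, and H5-H8 forms. In the ring, C5-C6 and C4-C8 gain double-bond character, and C6-C4 drops to a single bond.

A: The step drawn here, read from left to right, is a loss of dihydrogen from a five-membered ring (a 1,4-elimination across the ring).

B: How high would the climb be, judged from the drawing alone?

A: The forecaster reasoned that H5-C5 and C8-H8 would be largely broken at the saddle point while H5-H8 would be only partly formed. The forecaster thought that the five-membered ring would help the two hydrogens meet. It also thought that the sulfur lone pairs and the small ring would limit help from the developing pi system. The forecaster mistook the trifluoromethoxy group for a remote one, though it sits on C4 of the reacting double bond, and so judged that it would not change the barrier much.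

B: And the energy of the whole step?

A: The forecaster reasoned that the aromatic ring of the product would pay for the two lost bonds to hydrogen.

B: Which number do we call the barrier?

A: Unless the sentence names something else, read every energy as electronic energy at ωB97M-V/def2-TZVP on geometries from B3LYP-D3(BJ)/def2-SVP in the gas phase and every barrier as measured from the reactant at its lowest located minimum. In those terms the calculation gives a 65.0 kcal/mol barrier at ωB97M-V/def2-TZVP//B3LYP-D3(BJ)/def2-SVP in the gas phase, in electronic energy, above the reactant at its lowest located minimum. The blind forecast of 58.0 kcal/mol for the barrier in electronic energy above the reactant at its lowest located minimum at ωB97M-V/def2-TZVP//B3LYP-D3(BJ)/def2-SVP in the gas phase came out 7.0 kcal/mol too low.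

B: And once zero-point energy comes in?

A: The saddle point then stands at a 60.3 kcal/mol barrier at ωB97M-V/def2-TZVP//B3LYP-D3(BJ)/def2-SVP in the gas phase, in electronic energy with zero-point energy, above the reactant at its lowest located minimum. The next entry is a 59.7 kcal/mol barrier at ωB97M-V/def2-TZVP//B3LYP-D3(BJ)/def2-SVP in the gas phase, in enthalpy, above the reactant at its lowest located minimum, and after it comes a 61.2 kcal/mol barrier at ωB97M-V/def2-TZVP//B3LYP-D3(BJ)/def2-SVP in the gas phase, in free energy (harmonic, 1 atm), above the reactant at its lowest located minimum.

B: What about soft vibrations?

A: Grimme's treatment gives each vibration an entropy between that of a harmonic oscillator and that of a free rotor, the softer the vibration, the closer to the rotor, while zero-point energy and enthalpy stay harmonic. That treatment yields a 61.0 kcal/mol barrier at ωB97M-V/def2-TZVP//B3LYP-D3(BJ)/def2-SVP in the gas phase, in free energy (low modes after Grimme, 1 atm), above the reactant at its lowest located minimum.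

B: And the standard state?

A: The harmonic treatment then shows a 61.2 kcal/mol barrier at ωB97M-V/def2-TZVP//B3LYP-D3(BJ)/def2-SVP in the gas phase, in free energy (harmonic, 1 M), above the reactant at its lowest located minimum. Grimme's treatment shows a 61.0 kcal/mol barrier at ωB97M-V/def2-TZVP//B3LYP-D3(BJ)/def2-SVP in the gas phase, in free energy (low modes after Grimme, 1 M), above the reactant at its lowest located minimum.

B: Is there another place to start the count?

A: The minimum at the reactant end of the path is a starting point of its own, and from there the calculation has a 64.9 kcal/mol barrier at ωB97M-V/def2-TZVP//B3LYP-D3(BJ)/def2-SVP in the gas phase, in electronic energy, above the minimum at the reactant end of the path.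

B: Where does the step lead?

A: The path ends at a reaction energy of 16.8 kcal/mol at ωB97M-V/def2-TZVP//B3LYP-D3(BJ)/def2-SVP in the gas phase, in electronic energy, between the minima at the two ends of the path. A second level shows a reaction energy of 15.9 kcal/mol at B3LYP-D3(BJ)/def2-SVP in the gas phase, in electronic energy, between the minima at the two ends of the path. The free products show a reaction energy of 17.8 kcal/mol at ωB97M-V/def2-TZVP//B3LYP-D3(BJ)/def2-SVP in the gas phase, in electronic energy, between the separate, relaxed molecules of the two sides. The blind forecast of -2.0 kcal/mol for the reaction energy in electronic energy between the separate, relaxed molecules of the two sides at ωB97M-V/def2-TZVP//B3LYP-D3(BJ)/def2-SVP in the gas phase came out 19.8 kcal/mol too low.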